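`CC(=O)[N-:5][N+:2](C)=[CH2:8].N#C[CH:3]=[CH2:1]`

Which bonds have to be made and broken at N5, C8, C1 and C3 in `CC(=O)[N-:5][N+:2](C)=[CH2:8].N#C[CH:3]=[CH2:1]>>CC(=O)[N:5]1[N:2](C)[CH2:8][CH2:1][C@H:3]1C#N`? The step drawn here, read from left to right, is a 1,3-dipolar cycloaddition of an azomethine imine to an alkene. C8-C1 forms between the methylene end of the dipole and the methylene end of the alkene. N5-C3 forms between the acylated nitrogen of the dipole and the alkene carbon that bears the cyano group. In the same step C8-N2 drops to a single bond, and C1-C3 drops to a single bond. In the dipole, N5 carries the formal negative charge and is bonded through its acetyl group's carbonyl carbon to that group. N2, its neighbour, carries the formal positive charge and bears a methyl group, and C8 is its doubly bonded partner, with two hydrogens. In the alkene, C3 carries one hydrogen beside the cyano group, and C1 carries two hydrogens. The product is neutral as drawn: its five-membered ring runs N5, N2, C8, C1, C3 and back to N5, and C3 is the one stereocentre drawn.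

Each barrier stands above the separated molecules; all barriers rest on electronic energies from B3LYP-D3(BJ)/def2-SVP; a solvent model enters by single points alone, on the geometries optimised in the gas phase. From a conductor-like polarizable continuum model of acetonitrile to the SMD (solvation model based on density) continuum model of acetonitrile this step's barrier goes from 3.7 kcal/mol to 2.6 kcal/mol: a change of -1.1 kcal/mol. With 247 steps of this class counted, the same change of model shifts the barrier by -0.7 kcal/mol in the median, and by -1.2 kcal/mol to -0.4 kcal/mol in eight of ten; this step, itself counted, lies within that span. With a further step of the class in view, the estimate of the barrier in the SMD model of acetonitrile is the value in the conductor-like model of acetonitrile less 0.7 kcal/mol, the margin being 0.5 kcal/mol, the span's greatest distance from the median; the margin takes up the spread of the shift: how near a continuum model comes to a real solvent is another matter; at 0.5 kcal/mol the margin is over half of the median's 0.7 kcal/mol: the rule says which way the barrier shifts rather than how far. With this step's own numbers the rule reads 3.7 kcal/mol less 0.7 kcal/mol, or 3.0 kcal/mol; in the SMD model of acetonitrile the calculation finds 2.6 kcal/mol; the gap, 0.4 kcal/mol, lies inside the margin; the barrier in the conductor-like model of acetonitrile, left as it is, lies 1.1 kcal/mol from the value computed in the SMD model of acetonitrile.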